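A: Here is the step as drawn: `C[Si](C)(C)[C:1]1=[CH:9][O:2][C@H:7]1C>>C[Si](C)(C)/[C:1](=[CH:7]/C)[CH:9]=[O:2]`. The trimethylsilyl group sits on C1, a methyl group and a hydrogen sit on C7, and C9 carries one hydrogen.

B: What does the ring look like on the left?

A: It has four atoms: C1, C9, O2 and C7, with the double bond between C1 and C9. O2 links C9 to C7, and C7 is joined to C1.

B: And the right side has no ring. Which bonds change?

A: O2-C7 breaks. C1-C7 rises to a double bond, O2-C9 rises to a double bond, and C9-C1 drops to a single bond. The trimethylsilyl group stays on C1, and the methyl group stays on C7.

B: Name it for me.

A: The step drawn here, read from left to right, is a four-electron ring opening of a 2H-oxete.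

B: Four bonds have to change. Do they all go in a single stage, or does the path pause at some point between?

A: Along the path the bonds change in one stage.

B: We need a measure for each bond, then. Which one do we use?

A: By bond order is meant the Wiberg bond order in the IAO basis, by charge the IAO charge, at B3LYP-D3(BJ)/def2-SVP.

B: Start with the bond that breaks. How long is O2-C7 at the saddle point?

A: In the calculation the path starts with O2-C7 at 1.48 Å at the reactant end of the path and reaches O2-C7 at 2.06 Å at the transition state.

B: And its bond order there? How far has it come?

A: The same structure carries an O2-C7 bond order of 0.45, and O2-C7 has made 54% of its change in bond order.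

B: What about the three other bonds at that point?

A: There the optimised structure has an O2-C9 bond order of 1.42, a C1-C7 bond order of 1.24 and a C9-C1 bond order of 1.45.

B: Which end of the breaking bond takes on electrons?

A: The oxygen end shows O2 with a charge of -0.38 e at the reactant end of the path and O2 with a charge of -0.45 e at the transition state. The carbon end shows C7 with a charge of 0.13 e at the reactant end of the path and C7 with a charge of 0.14 e at the transition state.

B: Where does the saddle point lie between reactant and product?

A: The saddle point is central.

B: How high is it, and where does the step end?

A: What follows is electronic energy at PBE0-D3(BJ)/def2-SVP on geometries from B3LYP-D3(BJ)/def2-SVP in the gas phase wherever nothing else is named, with each barrier counted from the reactant at its lowest located minimum. The climb comes out as a 31.8 kcal/mol barrier in electronic energy above the reactant at its lowest located minimum at PBE0-D3(BJ)/def2-SVP//B3LYP-D3(BJ)/def2-SVP in the gas phase. The step closes with a reaction energy of -19.6 kcal/mol in electronic energy between the separate, relaxed molecules of the two sides at PBE0-D3(BJ)/def2-SVP//B3LYP-D3(BJ)/def2-SVP in the gas phase.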